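Look at the reacting atoms in `c1ccc([C:7]#[N+:9][S-:6])cc1.C/[CH:4]=[CH:2]/OC(F)(F)F>>C[C@H:4]1[S:6][N:9]=[C:7](c2ccccc2)[C@@H:2]1OC(F)(F)F`. C7 carries the phenyl ring and is tied to N9, which carries S6. C2 carries the trifluoromethoxy group and C4 the methyl group, and the alkene double bond joins these two carbons. The step drawn here, read from left to right, is a 1,3-dipolar cycloaddition of a nitrile sulfide to an alkene. Two bonds form, C7-C2 and S6-C4, while C2-C4 drops to a single bond and C7-N9 drops from a triple to a double bond.

What would you guess from the structures alone? The forecaster pictured the nitrile sulfide as a fragile high-energy dipole. It reasoned that the phenyl group on C7 should stabilise the dipole and add to the barrier. It judged that joining C7 to the oxygen-bearing C2 would be the less natural polarity match and would add to the barrier again. It reasoned that two sigma bonds would replace a weak pi system of the dipole and the alkene pi bond, and that the step should release energy.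

So how high is the barrier? One convention first: what follows is electronic energy at ωB97M-V/def2-TZVP on geometries from B3LYP-D3(BJ)/def2-SVP in the gas phase, with each barrier counted from the separated molecules, wherever nothing else is named. The calculation finds a barrier that comes to 11.1 kcal/mol in electronic energy above the separated molecules at ωB97M-V/def2-TZVP//B3LYP-D3(BJ)/def2-SVP in the gas phase. The blind forecast of 13.0 kcal/mol for the barrier in electronic energy above the separated molecules at ωB97M-V/def2-TZVP//B3LYP-D3(BJ)/def2-SVP in the gas phase proved 1.9 kcal/mol too high, which counts as a hit.

But which energy do you mean? Take in zero-point energy and you have a barrier that comes to 11.8 kcal/mol in electronic energy with zero-point energy above the separated molecules at ωB97M-V/def2-TZVP//B3LYP-D3(BJ)/def2-SVP in the gas phase. The next quantity is the heat taken up at constant pressure on the way to the saddle point. For this step you get a barrier that comes to 11.4 kcal/mol in enthalpy above the separated molecules at ωB97M-V/def2-TZVP//B3LYP-D3(BJ)/def2-SVP in the gas phase. Free energy comes next, and there you find a barrier that comes to 24.5 kcal/mol in free energy (harmonic, 1 atm) above the separated molecules at ωB97M-V/def2-TZVP//B3LYP-D3(BJ)/def2-SVP in the gas phase. Treat the low modes differently and you have a barrier that comes to 25.5 kcal/mol in free energy (low modes after Grimme, 1 atm) above the separated molecules at ωB97M-V/def2-TZVP//B3LYP-D3(BJ)/def2-SVP in the gas phase. Change the standard state and the harmonic treatment brings a barrier that comes to 22.6 kcal/mol in free energy (harmonic, 1 M) above the separated molecules at ωB97M-V/def2-TZVP//B3LYP-D3(BJ)/def2-SVP in the gas phase. The low-mode treatment then brings a barrier that comes to 23.6 kcal/mol in free energy (low modes after Grimme, 1 M) above the separated molecules at ωB97M-V/def2-TZVP//B3LYP-D3(BJ)/def2-SVP in the gas phase.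

Now keep the structures and change the method. Level after level on the same structures (the saddle point and the minima on both sides, from B3LYP-D3(BJ)/def2-SVP), the barrier in electronic energy above the separated molecules in the gas phase reads 6.6 kcal/mol at B3LYP-D3(BJ)/def2-SVP, 13.2 kcal/mol at M06-2X/def2-TZVP, 9.0 kcal/mol at PBE0-D3(BJ)/def2-TZVP and 11.1 kcal/mol at ωB97M-V/def2-TZVP. What happens against the geometry's own level? Set against B3LYP-D3(BJ)/def2-SVP, M06-2X/def2-TZVP//B3LYP-D3(BJ)/def2-SVP raises the barrier, counted from the separated molecules, by 6.6 kcal/mol; both barriers are in electronic energy in the gas phase. Set against B3LYP-D3(BJ)/def2-SVP, PBE0-D3(BJ)/def2-TZVP//B3LYP-D3(BJ)/def2-SVP raises the barrier, counted from the separated molecules, by 2.4 kcal/mol; both barriers are in electronic energy in the gas phase.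

Last come the continuum solvents, two models for each of two solvents. Start with the first solvent. At B3LYP-D3(BJ)/def2-SVP, in electronic energy, a conductor-like polarizable continuum model of toluene in place of the gas phase raises the barrier, counted from the separated molecules, by 1.5 kcal/mol. At B3LYP-D3(BJ)/def2-SVP, in electronic energy, the SMD (solvation model based on density) continuum model of toluene in place of the gas phase raises the barrier, counted from the separated molecules, by 2.4 kcal/mol. Then take the second. At B3LYP-D3(BJ)/def2-SVP, in electronic energy, a conductor-like polarizable continuum model of acetonitrile in place of the gas phase raises the barrier, counted from the separated molecules, by 2.8 kcal/mol. At B3LYP-D3(BJ)/def2-SVP, in electronic energy, the SMD (solvation model based on density) continuum model of acetonitrile in place of the gas phase raises the barrier, counted from the separated molecules, by 3.0 kcal/mol.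

Where does the step lead? The path ends with a -43.3 kcal/mol reaction energy in electronic energy between the minima at the two ends of the path at ωB97M-V/def2-TZVP//B3LYP-D3(BJ)/def2-SVP in the gas phase. The geometry's own level gives a -34.0 kcal/mol reaction energy in electronic energy between the minima at the two ends of the path at B3LYP-D3(BJ)/def2-SVP in the gas phase. Next comes a -50.6 kcal/mol reaction energy in electronic energy between the separate, relaxed molecules of the two sides at ωB97M-V/def2-TZVP//B3LYP-D3(BJ)/def2-SVP in the gas phase. The blind forecast of -43.0 kcal/mol for the reaction energy in electronic energy between the separate, relaxed molecules of the two sides at ωB97M-V/def2-TZVP//B3LYP-D3(BJ)/def2-SVP in the gas phase proved 7.6 kcal/mol too high.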